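Two phenyl rings sit beside the reacting atoms of `[S:4]=[C:5]([O:2][c:9]1ccccc1)c1ccccc1`: one is bonded directly to C5, and the other is bonded through its ring carbon C9 to O2. Neither ring carries a substituent; each is a six-membered ring whose other five carbons bear hydrogen. The whole step as drawn is `c1ccc([C:5](=[S:4])[O:2][c:9]2ccccc2)cc1>>c1ccc([C:5]([S:4][c:9]2ccccc2)=[O:2])cc1`. The step drawn here, read from left to right, is a 1,3 shift of an aryl group from oxygen to sulfur in O-aryl thiono compounds. The reacting atoms make up a chain of four: S4 is double-bonded to C5, C5 is single-bonded to O2, and O2 is single-bonded to C9. C5 has three neighbours, S4, O2 and the carbon of its phenyl ring, and bears no hydrogen. S4 stands at the end of the chain, with C5 as its one neighbour, and O2 has two neighbours, C5 and C9. Every atom is drawn neutral, with no formal charge anywhere in the molecule. Across the step the C9-O2 bond breaks and the C9-S4 bond forms. C5-S4 drops to a single bond, and O2-C5 rises to a double bond. The product `[O:2]=[C:5]([S:4][c:9]1ccccc1)c1ccccc1` is a thioester: its carbonyl oxygen O2 bears C5 alone, and S4 now links C5 to the phenyl ring through C9. Electronic energies in the gas phase, barriers from the reactant at its lowest located minimum; both levels on geometries from B3LYP-D3(BJ)/def2-SVP. At B3LYP-D3(BJ)/def2-SVP this step's barrier is 41.8 kcal/mol, at ωB97M-V/def2-TZVP 43.2 kcal/mol: a move by +1.4 kcal/mol. Computed alike, 253 steps of its class show a median move of +1.6 kcal/mol; eight of ten of those steps lie between +1.0 kcal/mol and +2.2 kcal/mol: this step lies inside that span. Take the barrier at B3LYP-D3(BJ)/def2-SVP of a next step computed alike and add the median of its class; the barrier at ωB97M-V/def2-TZVP should lie within 0.6 kcal/mol of that: in the class itself that held for eight of ten or more of the steps. By themselves this step's two barriers differ by 1.4 kcal/mol; the sum with the median, 43.4 kcal/mol, is 0.2 kcal/mol off, within the allowance. This step belongs to the 253 steps counted.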